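Both reactions start from a three-carbon chain with a double bond, with boron and its two chlorines at one end and the group that varies at the other. The methyl member is drawn as `C/[CH:3]=[CH:8]/[CH2:6][B:1](Cl)Cl>>C[C@@H:3]([CH:8]=[CH2:6])[B:1](Cl)Cl`, and the cyanomethyl member starts from `N#CC/[CH:3]=[CH:8]/[CH2:6][B:1](Cl)Cl`. In both, boron sits on C6, C8 is the middle carbon, and the double bond joins C8 to C3. The varied group stands on C3. In the cyanomethyl member a methylene unit lies between C3 and the cyano group, and nothing else differs between the two reactants.

The drawing fixes what has to happen. B1-C6 breaks and B1-C3 forms, C6-C8 rises to a double bond, and C8-C3 drops to a single bond. The product has boron on C3, beside a terminal double bond between C8 and C6. The varied group therefore stands on an atom that gains a bond. What does exchanging one group for the other on that carbon do to the barrier? What happens to the two bonds to boron at the transition state, and where does the step end?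

For the energies that come next, the level is ωB97M-V/def2-TZVP//B3LYP-D3(BJ)/def2-SVP in the gas phase, the energies are given in electronic energy and a barrier is counted from the reactant at its lowest located minimum, unless something else is named. In the calculation, from the cyanomethyl member to the methyl member the barrier in electronic energy above the reactant at its lowest located minimum at ωB97M-V/def2-TZVP//B3LYP-D3(BJ)/def2-SVP in the gas phase goes down by 1.1 kcal/mol, from 22.5 kcal/mol to 21.4 kcal/mol.

Now the transition states. The bond to ask about next is B1-C3, the one that forms at the carbon with the varied group. B1-C3 at the transition state of the cyanomethyl member, 1.79 Å, is longer than that bond at the transition state of the methyl member, 1.75 Å. And the bond that boron gives up at C6? B1-C6 at the transition state of the methyl member, 1.86 Å, is longer than that bond at the transition state of the cyanomethyl member, 1.80 Å.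

Each member can then be read on its own. In the methyl member, B1-C3 at the transition state of the methyl member, 1.75 Å, is shorter than B1-C6, 1.86 Å. In the cyanomethyl member, B1-C3 at the transition state of the cyanomethyl member, 1.79 Å, and B1-C6, 1.80 Å, are about the same.

Turning to bond orders, the bond orders are of Wiberg's kind, in the IAO basis, at B3LYP-D3(BJ)/def2-SVP. Which of the two bonds has come further in each member? B1-C3 is further along than B1-C6 at the transition state of the methyl member, and at the transition state of the cyanomethyl member, B1-C3 is further along than B1-C6. Across the pair, the two members are about the same in the mean share of their change in bond order that the two forming and breaking bonds have made and the synchronicity, all at the transition state. Along the path, the transition state is central in both members.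

At the end of the step, the reaction energy in electronic energy between the reactant and the product, each at its lowest located minimum at ωB97M-V/def2-TZVP//B3LYP-D3(BJ)/def2-SVP in the gas phase for the cyanomethyl member, 2.2 kcal/mol, and that for the methyl member, 2.8 kcal/mol, are about the same. Last, for the barriers once more, the barrier in electronic energy above the reactant at its lowest located minimum at B3LYP-D3(BJ)/def2-SVP in the gas phase for the cyanomethyl member, 24.7 kcal/mol, and that for the methyl member, 24.4 kcal/mol, are about the same.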